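`O=[C:3]1[CH2:5][C@@H:8](c2ccccn2)[O:6]1>>O=[C:3]=[O:6].c1ccc([CH:8]=[CH2:5])nc1`

`O=[C:3]1[CH2:5][C@H:8](c2ccncc2)[O:6]1>>O=[C:3]=[O:6].c1cc([CH:8]=[CH2:5])ccn1`

Each of the two reactions drawn here, read from left to right, is a loss of carbon dioxide from a beta-lactone ([2+2] cycloreversion to an alkene).

Handedness aside, the two structures differ in one place: where the nitrogen stands in the pyridine ring on C8. In the 2-pyridyl member, the ring carbon bonded to C8 has the nitrogen right beside it; in the 4-pyridyl member, the nitrogen stands straight across the ring from that carbon. The rest of the drawing is the same for both, except that C8 is drawn with opposite configurations, which does not affect the barriers. Each reactant is a four-membered ring of three carbons and one oxygen. Walking round it from the carbonyl carbon C3, you meet the methylene C5, then C8, which carries one hydrogen and the pyridyl group, then O6, which is bonded back to C3. In both members, two ring bonds break, C5-C3 and C8-O6, and no new bond forms between atoms that were apart. C5-C8 rises to a double bond, and so does O6-C3. The pyridyl group sits directly on C8, an atom that loses a bond. C3, its carbonyl oxygen and O6 make carbon dioxide in both members; C5 and C8 make a vinyl group on the pyridine, beside the nitrogen in the 2-pyridyl member and across the ring from it in the 4-pyridyl member.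

Either member's barrier starts from the reactant at its lowest located minimum; the kind of energy and the level stay the same throughout: electronic energy, at B3LYP-D3(BJ)/def2-SVP; gaps of 1.0 kcal/mol or less are left uncalled; both media are asked on one set of geometries, optimised in the gas phase.

In the gas phase one finds a barrier of 34.4 kcal/mol for the 2-pyridyl member and of 35.2 kcal/mol for the 4-pyridyl member; the gap, 0.8 kcal/mol, is too close to call.

In a conductor-like polarizable continuum model of toluene the calculation gives 31.9 kcal/mol for the 2-pyridyl member and 33.2 kcal/mol for the 4-pyridyl member: the 2-pyridyl member has the lower one, by 1.3 kcal/mol.

Going from the gas phase to the conductor-like model of toluene, the barrier of the 2-pyridyl member moves by -2.5 kcal/mol, that of the 4-pyridyl member by -2.0 kcal/mol; the gap, the 4-pyridyl member's barrier less the 2-pyridyl member's, goes from +0.8 kcal/mol to +1.3 kcal/mol: a move of 0.5 kcal/mol.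

Taking the counted pairs of the class together, 196 pairs of 106 reactions, by size, the median move is 2.2 kcal/mol for a barrier and 0.8 kcal/mol for a gap, and eight gaps of ten move by 1.6 kcal/mol or less; 151 of the pairs have a gap that is called in the gas phase: in the conductor-like model of toluene the order is kept in 145 of these, turned round in none and too close to call in 6; the count holds this pair too.

If a further pair of this class is in question, the gap in the conductor-like model of toluene is usually found within 1.6 kcal/mol of the gap in the gas phase; a barrier by itself moves by 2.2 kcal/mol in the median, at least twice as far as a gap (0.8 kcal/mol); none of these numbers says how accurate the continuum model is.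

Worked on this pair: a move of 0.5 kcal/mol, within the 1.6 kcal/mol that eight of ten keep; and an order that cannot be called in the gas phase is called in the conductor-like model of toluene: the lower barrier is the 2-pyridyl member's.

How often such an estimate holds was counted on some computed cases of the class; for further cases it may hold less often.

Outside that comparison, on the same geometries, the more reliable ωB97M-V/def2-TZVP gives gas-phase barriers of 41.6 kcal/mol for the 2-pyridyl member and 42.0 kcal/mol for the 4-pyridyl member.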